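In the amine borane `[BH3-:3][NH3+:7]`, boron and nitrogen are joined directly: B3 carries three hydrogens and a formal negative charge, and N7 carries three hydrogens and a formal positive charge. In the ketone `C[C:6](CC(F)F)=[O:1]`, the carbonyl carbon C6 carries a methyl group and a methylene group, and that methylene group is joined to a difluoromethyl group, so both fluorines stand two carbons away from C6. The carbonyl oxygen O1 bears no hydrogen and no formal charge. The reaction as drawn is `[BH3-:3][NH3+:7].C[C:6](CC(F)F)=[O:1]>>[BH2:3][NH2:7].C[C@H:6](CC(F)F)[OH:1]`. The step drawn here, read from left to right, is a transfer of two hydrogens from an amine borane to a carbonyl group.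

Of the three hydrogens on nitrogen, H7 is the one that reacts; of the three on boron, it is H3. H7 passes from N7 to O1, and H3 passes from B3 to C6. Two bonds form, H7-O1 and H3-C6, and two bonds break, H7-N7 and B3-H3. The carbonyl bond C6-O1 drops to a single bond. The methyl, methylene and difluoromethyl groups keep all their bonds as drawn, and the remaining two hydrogens on each of B3 and N7 stay in place. New in the alcohol `C[C@@H:6]([OH:1])CC(F)F` are a hydrogen on C6 and a hydroxyl group at O1, and C6 is now a stereocentre, drawn with a defined configuration. In `[BH2:3][NH2:7]`, B3 and N7 remain joined, each bears two hydrogens, and neither carries a formal charge.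

Both barriers are electronic energies in the gas phase, counted from the complex of the two partners, on geometries from B3LYP-D3(BJ)/def2-SVP. The barriers here count from the complex to which the two molecules first bind: at B3LYP-D3(BJ)/def2-SVP it lies 14.1 kcal/mol below them, and from them the barrier would read -2.6 kcal/mol, a negative number. Keep basis-set superposition in mind: with a double-zeta basis, partners that sit close use each other's basis functions, so the complex and the saddle point both come out a few kcal/mol too low relative to the separated molecules. The barrier of this step: 11.5 kcal/mol at B3LYP-D3(BJ)/def2-SVP; 13.4 kcal/mol at B3LYP-D3(BJ)/def2-TZVP; the move, +1.9 kcal/mol. The 155 steps of its class computed alike show +1.4 kcal/mol in the median for that change, eight of ten between +0.7 kcal/mol and +1.9 kcal/mol: this step lies at the upper edge of that span. For a next step of this class computed alike: add the class's median to the barrier at B3LYP-D3(BJ)/def2-SVP and allow for 0.7 kcal/mol: in eight of ten or more of these steps the sum lay that near the barrier at B3LYP-D3(BJ)/def2-TZVP. For this step too the sum came within the allowance: 12.9 kcal/mol, 0.5 kcal/mol from its barrier at B3LYP-D3(BJ)/def2-TZVP; without the median added the miss is 1.9 kcal/mol; this step is itself among the 155 steps counted.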